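`C[C:1]1(C)[O:5][CH:3]=[C:2]1C(=O)C(F)(F)F>>C[C:1](C)=[C:2](C(=O)C(F)(F)F)[CH:3]=[O:5]`

`C[C:1]1(C)[O:5][CH:3]=[C:2]1c1cccc([N+](=O)[O-])c1>>C[C:1](C)=[C:2](c1cccc([N+](=O)[O-])c1)[CH:3]=[O:5]`

The two reactions drawn here belong to one class: read from left to right, each is a four-electron ring opening of a 2H-oxete.

The trifluoroacetyl member and the 3-nitrophenyl member share one core. Each reactant holds a four-membered ring of three carbons and one oxygen, with one carbon-carbon double bond in the ring. In both, C1 is a saturated ring carbon that carries two methyl groups and is bonded to O5 and C2; O5 links C1 to C3; C3 carries one hydrogen and is joined to C2 by the ring double bond. The drawn change is also common to the two reactions. O5-C1 breaks, and no bond forms between atoms that were unbonded. O5-C3 rises to a double bond, C2-C1 rises to a double bond, and C3-C2 drops to a single bond. The one group that is changed stands directly on C2, a ring atom that keeps its three neighbours while both of its ring bonds change order. In the trifluoroacetyl member, this group is a ketone carbonyl bonded to C2 through its carbon and bearing a trifluoromethyl group. In the 3-nitrophenyl member, it is a benzene ring bonded to C2 through one ring carbon, with a nitro group in the meta position. Each product is an open chain: C2 carries the unchanged group and an aldehyde group made up of C3 and O5, and it is double-bonded to C1, which carries the two methyl groups.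

Each structure is the one optimised in the gas phase, with the solvent model added by a single-point calculation; both members' barriers are counted from the reactant at its lowest located minimum; the kind of energy and the level stay the same throughout: electronic energy, at B3LYP-D3(BJ)/def2-SVP; no lower barrier is named where the two lie within 1.0 kcal/mol. In the gas phase the barrier is 18.9 kcal/mol for the trifluoroacetyl member and 24.0 kcal/mol for the 3-nitrophenyl member; the trifluoroacetyl member's is the lower by 5.1 kcal/mol. In a conductor-like polarizable continuum model of toluene, the trifluoroacetyl member has a barrier of 17.6 kcal/mol and the 3-nitrophenyl member one of 22.9 kcal/mol, a gap of 5.3 kcal/mol with the trifluoroacetyl member as the lower. Between the gas phase and the conductor-like model of toluene the two barriers move by -1.3 kcal/mol (the trifluoroacetyl member) and -1.1 kcal/mol (the 3-nitrophenyl member): the gap (the 3-nitrophenyl member's barrier less the trifluoroacetyl member's) goes from +5.1 kcal/mol to +5.3 kcal/mol and so moves by 0.2 kcal/mol. Among 368 counted pairs that 264 reactions of the class form, a single barrier moves by a median of 1.0 kcal/mol, the gap of a pair by a median of 0.2 kcal/mol, signs left aside; eight of ten gaps stay within 0.5 kcal/mol; where the gap is called in the gas phase, in 296 pairs, the order holds in the conductor-like model of toluene in 289, turns in none and is too close to call in 7; this pair is among those counted. As for a further pair of this class, the gap in the conductor-like model of toluene is estimated as the gap in the gas phase, plus or minus 0.5 kcal/mol in eight cases of ten; a single barrier is another matter: its median move, 1.0 kcal/mol, is at least twice the gap's, 0.2 kcal/mol; how true the continuum model is lies outside these numbers. This pair's gap moves by 0.2 kcal/mol, within the allowance of 0.5 kcal/mol; the pair's order holds: the trifluoroacetyl member has the lower barrier in the gas phase and in the conductor-like model of toluene.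

How often such an estimate holds was counted on some computed cases of the class; for further cases it may hold less often.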